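`C[C:8]1=[CH:3][CH:7]=[CH:4]C1.N#C[C:9](C#N)=[CH2:5]`

What does putting a methoxy group in place of the methyl group on C8 of the diene do to the barrier and the transition state of its cycloaddition with `[CH2:5]=[C:9](C#N)C#N`?

The ring of atoms in which the bonds change has six members: C8, C3, C7 and C4 from the diene, C9 and C5 from the alkene. Two bonds form in it, C8-C5 and C4-C9. C3-C7 rises to a double bond. C8-C3, C7-C4 and C5-C9 each drop to a single bond. The two members start from `C[C:8]1=[CH:3][CH:7]=[CH:4]C1` and `CO[C:8]1=[CH:3][CH:7]=[CH:4]C1`, and the alkene partner stays the same, with its two cyano groups on C9 and its methylene end at C5. The group that varies stands directly on a reacting atom: C8 is one end of the diene and gains a bond to C5. C4, the other end of the diene, gains its bond to C9.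

This leaves three questions open. How high is the barrier in each member? Which of the two new bonds responds to the change at C8? What charge does C8 carry at the transition state?

What follows is electronic energy at ωB97M-V/def2-TZVP on geometries from B3LYP-D3(BJ)/def2-SVP in the gas phase wherever nothing else is named, with each barrier counted from the separated molecules. In the calculation, going from the methyl member to the methoxy member raises the barrier in electronic energy above the separated molecules at ωB97M-V/def2-TZVP//B3LYP-D3(BJ)/def2-SVP in the gas phase by 2.0 kcal/mol, from 6.8 kcal/mol to 8.8 kcal/mol.

Now the two transition states. Bond orders are Wiberg bond orders in the IAO basis and charges are IAO charges, at B3LYP-D3(BJ)/def2-SVP. The bond to ask about at the outset is C8-C5, which forms at the atom bearing the group. For this bond and its surroundings, the calculation finds that the two members are about the same in the C8-C5 distance, the charge on C4 and the charge on C9, all at the transition state.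

The question then moves to C4-C9, which forms at the other end of the diene. In the optimised structures, C4-C9 at the transition state of the methoxy member, 2.47 Å, is shorter than that bond at the transition state of the methyl member, 2.57 Å.

How far has each bond come within its own member? At the transition state of the methyl member, C4-C9 is less advanced than C8-C5, with 2.01 Å for C8-C5 and 2.57 Å for C4-C9 at the transition state of the methyl member. C8-C5 is further along than C4-C9 at the transition state of the methoxy member, with 1.99 Å for C8-C5 and 2.47 Å for C4-C9 at the transition state of the methoxy member.

Next comes the charge on the atom that bears the group. The charge on C8 at the transition state of the methyl member, 0.05 e, is more negative than that at the transition state of the methoxy member, 0.23 e. At C5, the atom bonding to C8, the two structures carry a charge of -0.23 e on C5 at the transition state of the methyl member and a charge of -0.25 e on C5 at the transition state of the methoxy member.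

Where do these saddle points lie on the path? The transition state is early in both members.

Where does the step end, in `C[C@@]12C=C[C@@H](C1)C(C#N)(C#N)C2` and `CO[C@]12C=C[C@H](C1)C(C#N)(C#N)C2`? For these two products, the reaction energy in electronic energy between the separate, relaxed molecules of the two sides at ωB97M-V/def2-TZVP//B3LYP-D3(BJ)/def2-SVP in the gas phase for the methoxy member, -28.8 kcal/mol, is higher than that for the methyl member, -32.2 kcal/mol.

As a second look at the two barriers, the barrier in electronic energy above the separated molecules at B3LYP-D3(BJ)/def2-SVP in the gas phase for the methyl member, 1.7 kcal/mol, is lower than that for the methoxy member, 3.7 kcal/mol.

Does the barrier go along with the C4-C9 distance at the transition state?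

In this pair the lower barrier in electronic energy above the separated molecules at ωB97M-V/def2-TZVP//B3LYP-D3(BJ)/def2-SVP in the gas phase goes with the longer C4-C9 distance at the transition state.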